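Which bonds have to be made and broken in `[H]/N=[C:3](\C)[O:1][CH2:8][OH:7]>>[O:1]=[CH2:8].[H]/N=[C:3](\C)[OH:7]`, and what barrier stands in the way?

A class here gathers steps in which the same bonds change; in this step a carbon-oxygen bond forms, two carbon-oxygen bonds break and a carbon-oxygen single bond becomes a double bond; its fellow members are steps that start from one molecule, from two public data sets, recomputed here. In the steps of one class the same bonds change and the same ones share an atom; the members have at most 10 non-hydrogen atoms.

C3-O7 has to be made, C3-O1 and C8-O7 have to be broken, and C8-O1 rises to a double bond. Take these changes one at a time on the reactant, `[H]/N=[C:3](\C)[O:1][CH2:8][OH:7]`, an open chain with no ring as drawn. C3 carries a methyl group, a double bond to a nitrogen bearing one hydrogen, and O1. O1 links C3 to the methylene carbon C8, and C8 also carries O7, a hydroxyl oxygen with its hydrogen. Both oxygens are therefore bonded to C8 in the reactant, while C3 is bonded to O1 alone of the two. At the saddle point, C3, O1, C8 and O7 form a ring of four atoms. Two molecules result, and the two oxygens have exchanged partners. One product is formaldehyde, `[CH2:8]=[O:1]`, in which C8 bears two hydrogens and O1 as its carbonyl oxygen. The other is `[H]/N=[C:3](\C)[OH:7]`, in which the new C3-O7 bond gives C3 a hydroxyl group in the place of O1.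

The two barriers told here count from the minimum at the reactant end of the path; in this class one molecule passes through the saddle point; all at B3LYP-D3(BJ)/def2-SVP in the gas phase, the geometries and harmonic frequencies too. A barrier with zero-point energy is the electronic barrier plus the change in the energy that vibrations retain at absolute zero. This step's barrier is 59.4 kcal/mol in electronic energy and 56.5 kcal/mol with zero-point energy: a correction of -2.9 kcal/mol. 110 of this class's steps give a median correction of -2.7 kcal/mol; their middle four fifths span -3.4 kcal/mol to -1.6 kcal/mol; the step told here lies inside that range. An estimate for a further step of the class: its electronic barrier with 2.7 kcal/mol taken off, give or take 1.1 kcal/mol; at least four counted steps in five bear that out. Here: 56.7 kcal/mol with the median correction, 56.5 kcal/mol by the calculation: 0.2 kcal/mol apart, inside the margin.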